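Notes to self, one step, starting from the drawing: `Br[C:6]#[N+:4][O-:8].COC(=O)[C:5]#[C:3]C(F)(F)F>>COC(=O)[c:5]1[o:8][n:4][c:6](Br)[c:3]1C(F)(F)F`.

Take the nitrile oxide `[O-:8][N+:4]#[C:6]Br` first. Bromine sits directly on C6, C6 is triply bonded to N4, and N4 carries the formal plus charge. N4 is singly bonded to O8, which carries the formal minus charge. So the reacting chain runs C6, N4, O8, with bromine on the carbon end and nothing on the oxygen end.

Now the alkyne `COC(=O)[C:5]#[C:3]C(F)(F)F`. Its triple bond is C3-C5. C5 carries the ester group through the carbonyl carbon, and C3 carries the trifluoromethyl group. Neither alkyne carbon has a hydrogen, and the two ends carry different groups. Careful here: the two ester oxygens are not O8, they stay out of the bond changes, and the fluorines stay on their own carbon next to C3.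

Which end of the chain meets which end of the triple bond? The isoxazole `COC(=O)[c:5]1[o:8][n:4][c:6](Br)[c:3]1C(F)(F)F` settles that. Reading its ring atom by atom: O8 is bonded to C5 and N4, N4 to C6, C6 to C3, and C3 back to C5. That is a five-membered ring as drawn, and it holds all five labelled atoms. So the two new bonds are C6-C3 and O8-C5. The carbon bearing bromine meets the carbon bearing the trifluoromethyl group, and the oxygen meets the carbon bearing the ester group. Nothing leaves: every atom of both partners is in the product, and the formal charges on N4 and O8 are gone from the drawing. At the saddle point the reacting atoms form a ring of five atoms.

No structure was relaxed in a solvent: each number there rests on single points at the gas-phase geometries and is set against the gas phase; energies are electronic, at B3LYP-D3(BJ)/def2-SVP, the barrier counted from the complex of the two partners; 0.5 kcal/mol or less counts as about the same. For this step the calculation finds a barrier of 10.8 kcal/mol in the gas phase. For acetonitrile, the conductor-like model raises the barrier by 0.5 kcal/mol; SMD raises it by 0.6 kcal/mol: the first counts as about the same as in the gas phase. For toluene, the conductor-like model raises the barrier by 0.3 kcal/mol; SMD raises it by 0.5 kcal/mol: both count as about the same as in the gas phase. Between the two solvents in the conductor-like model the barrier differs by 0.2 kcal/mol, which counts as about the same. By charge is meant the IAO charge. The labelled atoms are C6, N4 and O8 of the nitrile oxide and C5 and C3 of the alkyne: C6-C3 and O8-C5 form, while C6-N4 and C3-C5 each drop to a double bond. At the transition state the labelled atoms bear 0.19 e less charge, signs aside, than at the reactant end of the path. In every 100 steps computed alike whose labelled atoms bear over 0.10 e less charge, signs aside, at the transition state, acetonitrile in the conductor-like model lowers the barrier in 31, raises it in 33 and leaves it about the same in 36: this step belongs to the 36 with about the same barrier; in SMD acetonitrile raises this step's barrier.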